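`C=CC[N+:7](=[CH2:8])[O-:4].C/[CH:5]=[CH:6]/C>>C=CC[N:7]1[CH2:8][C@@H:5](C)[C@H:6](C)[O:4]1`

`C=CC[N+:7](=[CH2:8])[O-:4].CO/[CH:6]=[CH:5]/C>>C=CC[N:7]1[CH2:8][C@H:5](C)[C@@H:6](OC)[O:4]1`

As drawn, from left to right, either reaction is a 1,3-dipolar cycloaddition of a nitrone to an alkene.

Both reactions start from one nitrone, in which N7 carries an allyl group, a double bond to the methylene carbon C8 and a single bond to O4; N7 bears the formal positive charge and O4 the formal negative one. Each partner is an open-chain alkene with its double bond between C5 and C6, and C5 bears a methyl group in both. In both reactions two bonds form, C8-C5 and O4-C6, and no drawn connection is severed: C8-N7 drops to a single bond, and C5-C6 drops to a single bond. The allyl double bond stays as drawn. The one group that is changed stands on C6, an atom that gains a bond: a methyl group in the methyl member, a methoxy group, attached through its oxygen, in the methoxy member. Each product is a neutral isoxazolidine, a saturated five-membered ring of N7, C8, C5, C6 and O4, with the allyl group on N7. The methyl member's product carries methyl groups on C5 and C6; the methoxy member's carries a methyl group on C5 and a methoxy group on C6, which is then bonded to two oxygen atoms.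

Both media use one set of geometries, optimised in the gas phase; all barriers here are electronic energies from one level, B3LYP-D3(BJ)/def2-SVP; which barrier is the lower is said only for gaps over 1.0 kcal/mol; both members' barriers are counted from the separated molecules. In the gas phase the calculation gives 9.6 kcal/mol for the methyl member and 5.9 kcal/mol for the methoxy member; between the two lies a gap of 3.7 kcal/mol, the methoxy member being the lower. For the methyl member the barrier in a conductor-like polarizable continuum model of acetonitrile is 12.4 kcal/mol, for the methoxy member it is 9.4 kcal/mol: the two lie 3.0 kcal/mol apart, and the methoxy member has the lower barrier. The change from the gas phase to the conductor-like model of acetonitrile moves the methyl member's barrier by +2.8 kcal/mol and the methoxy member's by +3.5 kcal/mol; the gap, the methoxy member's barrier less the methyl member's, goes from -3.7 kcal/mol to -3.0 kcal/mol: a move of 0.7 kcal/mol. Over 161 counted pairs, made of 208 reactions of this class, by size, the median move is 2.9 kcal/mol for a barrier and 0.4 kcal/mol for a gap, and eight gaps of ten move by 1.0 kcal/mol or less; counted over the 97 pairs whose gap is called in the gas phase: the same order in the conductor-like model of acetonitrile in 78, the other order in 2, too close to call in 17; the count takes in this pair too. Where a further pair of the class comes in, take the gap in the gas phase as the estimate of the gap in the conductor-like model of acetonitrile, usually to within 1.0 kcal/mol; the barriers themselves move at least twice as far: 2.9 kcal/mol in the median against 0.4 kcal/mol; these numbers are on the change of medium alone, not on how true the continuum model is. This pair's gap moves by 0.7 kcal/mol, within the allowance of 1.0 kcal/mol; and the order stands: the lower barrier is the methoxy member's in the gas phase and in the conductor-like model of acetonitrile.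

How often such an estimate holds was counted on some computed cases of the class; for further cases it may hold less often.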